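Look at the starting molecule, `C/[C:7](=[N:4]\N)[CH:6]=[C:1]=O`, and read off with me what sits on the reacting atoms. C7 carries a methyl group and is doubly bonded to N4. N4 in turn carries an amino group. C7 is also joined to C6, a carbon with one hydrogen, and C6 is doubly bonded to C1, which is doubly bonded to an oxygen atom. So you have a chain of four atoms, N4, C7, C6 and C1, with its two ends unconnected.

What has to happen to reach `C[C:7]1=[CH:6][C:1](=O)[N:4]1N`? The bond N4-C1 forms. C6-C1 drops to a single bond, C7-C6 rises to a double bond, and C7-N4 drops to a single bond. At the saddle point the reacting atoms form a ring of four atoms. The oxygen stays doubly bonded to C1 throughout, and the methyl and amino groups stay where they were.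

Now the questions you need to put. How high is the climb to that saddle point? Does the product end of the path lie above or below the start? And how much does the answer move when the same structures are given to another functional or basis set?

You need a convention before any energy: barriers are counted from the minimum at the reactant end of the path; unless something else is named they are given in electronic energy, in the gas phase, at B3LYP-D3(BJ)/def2-SVP. For the climb, the calculation gives a barrier of 16.2 kcal/mol in electronic energy above the minimum at the reactant end of the path at B3LYP-D3(BJ)/def2-SVP in the gas phase. For the two ends, it gives a reaction energy of 9.3 kcal/mol in electronic energy between the minima at the two ends of the path at B3LYP-D3(BJ)/def2-SVP in the gas phase.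

Take the same functional without its added term next. Here the calculation gives a barrier of 16.1 kcal/mol in electronic energy above the minimum at the reactant end of the path at B3LYP/def2-SVP//B3LYP-D3(BJ)/def2-SVP in the gas phase, and going from B3LYP-D3(BJ)/def2-SVP to B3LYP/def2-SVP//B3LYP-D3(BJ)/def2-SVP, in electronic energy in the gas phase, moves the barrier, counted from the minimum at the reactant end of the path, by 0.1 kcal/mol, which counts as about the same. Between the ends it gives a reaction energy of 9.1 kcal/mol in electronic energy between the minima at the two ends of the path at B3LYP/def2-SVP//B3LYP-D3(BJ)/def2-SVP in the gas phase.

Then comes the other functional with the other basis set. What does the climb come to there? The calculation gives a barrier of 18.9 kcal/mol in electronic energy above the minimum at the reactant end of the path at M06-2X/def2-TZVP//B3LYP-D3(BJ)/def2-SVP in the gas phase. Between the ends it gives a reaction energy of 8.1 kcal/mol in electronic energy between the minima at the two ends of the path at M06-2X/def2-TZVP//B3LYP-D3(BJ)/def2-SVP in the gas phase. As for the shift against the starting level, going from B3LYP-D3(BJ)/def2-SVP to M06-2X/def2-TZVP//B3LYP-D3(BJ)/def2-SVP, in electronic energy in the gas phase, raises the barrier, counted from the minimum at the reactant end of the path, by 2.7 kcal/mol.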